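`FC(F)(F)/[CH:5]=[CH:7]/[CH:2]=[CH2:4].O=C1N(C2CC2)C(=O)[CH:6]=[CH:8]1`

Six atoms make up the ring in which the bonds change in every member of this series; taken in order around that ring, they are C4, C2, C7, C5, C6 and C8. Two bonds form, C4-C8 and C5-C6. C4-C2 drops to a single bond, C7-C5 drops to a single bond and C8-C6 drops to a single bond, while C2-C7 rises to a double bond. The whole change is written out for the trifluoromethyl member as `FC(F)(F)/[CH:5]=[CH:7]/[CH:2]=[CH2:4].O=C1N(C2CC2)C(=O)[CH:6]=[CH:8]1>>O=C1N(C2CC2)C(=O)[C@H:6]2[C@@H:5](C(F)(F)F)[CH:7]=[CH:2][CH2:4][C@@H:8]12`, and the same labels serve for the other five members.

One partner stays the same throughout: `O=C1[CH:8]=[CH:6]C(=O)N1C1CC1`. Its ring holds five atoms, with nitrogen between two carbonyl groups and the cyclopropyl group on that nitrogen. C6 and C8 are the two ring carbons joined by the double bond. The other partner is a chain of four carbons, C4, C2, C7 and C5, drawn with double bonds at both ends of the chain. C4 is a methylene end, with two hydrogens and nothing else. C5 carries one hydrogen and the group that varies.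

That group therefore stands directly on a reacting atom, on the carbon that takes up the new bond to C6, while the unsubstituted end C4 pairs with C8. In the product, C5 is a ring carbon bonded to C7 and C6, and the group stays on it. The five-membered ring stays intact and shares C6 and C8 with the new carbocycle. The cyclopropyl group and the two carbonyl groups stand outside the ring of reacting atoms in every member.

As drawn, the members fall into three groups by the atom bound to C5. In the trifluoromethyl member, `[CH2:4]=[CH:2]/[CH:7]=[CH:5]/C(F)(F)F`, and the methyl member, `[CH2:4]=[CH:2]/[CH:7]=[CH:5]/C`, that atom is carbon, bearing three fluorines in the one and three hydrogens in the other. In the bromo member, `[CH2:4]=[CH:2]/[CH:7]=[CH:5]/Br`, the fluoro member, `[CH2:4]=[CH:2]/[CH:7]=[CH:5]/F`, and the chloro member, `[CH2:4]=[CH:2]/[CH:7]=[CH:5]/Cl`, it is a halogen. In the nitro member, `[CH2:4]=[CH:2]/[CH:7]=[CH:5]/[N+](=O)[O-]`, it is a nitrogen with a formal positive charge, and two oxygens are attached to that nitrogen. What remains open is how high the barrier stands for each group on C5, and which other quantity changes from member to member along with it.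

What follows is electronic energy at ωB97M-V/def2-TZVP on geometries from B3LYP-D3(BJ)/def2-SVP in the gas phase wherever nothing else is named, with each barrier counted from the separated molecules. Across the six groups on C5, in rising order of the barrier in electronic energy above the separated molecules at ωB97M-V/def2-TZVP//B3LYP-D3(BJ)/def2-SVP in the gas phase: the methyl member, 10.4 kcal/mol; the fluoro member, 12.5 kcal/mol, and the bromo member, 12.7 kcal/mol, and the chloro member, 12.7 kcal/mol, and the nitro member, 13.0 kcal/mol, and the trifluoromethyl member, 13.3 kcal/mol, about the same. The series spans a range of 2.9 kcal/mol between the lowest and the highest value of the barrier in electronic energy above the separated molecules at ωB97M-V/def2-TZVP//B3LYP-D3(BJ)/def2-SVP in the gas phase in the series.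

Does the reaction energy change along with the barrier? Ring closure comes out with a reaction energy for the trifluoromethyl member of -48.1 kcal/mol in electronic energy between the separate, relaxed molecules of the two sides at ωB97M-V/def2-TZVP//B3LYP-D3(BJ)/def2-SVP in the gas phase. Bromine on C5 brings a reaction energy for the bromo member of -50.4 kcal/mol in electronic energy between the separate, relaxed molecules of the two sides at ωB97M-V/def2-TZVP//B3LYP-D3(BJ)/def2-SVP in the gas phase. Fluorine in that place brings a reaction energy for the fluoro member of -49.3 kcal/mol in electronic energy between the separate, relaxed molecules of the two sides at ωB97M-V/def2-TZVP//B3LYP-D3(BJ)/def2-SVP in the gas phase. The calculation assigns a reaction energy for the nitro member of -49.9 kcal/mol in electronic energy between the separate, relaxed molecules of the two sides at ωB97M-V/def2-TZVP//B3LYP-D3(BJ)/def2-SVP in the gas phase. With carbon on C5 once again, there is a reaction energy for the methyl member of -48.4 kcal/mol in electronic energy between the separate, relaxed molecules of the two sides at ωB97M-V/def2-TZVP//B3LYP-D3(BJ)/def2-SVP in the gas phase. The last of the halogens has a reaction energy for the chloro member of -49.3 kcal/mol in electronic energy between the separate, relaxed molecules of the two sides at ωB97M-V/def2-TZVP//B3LYP-D3(BJ)/def2-SVP in the gas phase. Across the series the barrier in electronic energy above the separated molecules at ωB97M-V/def2-TZVP//B3LYP-D3(BJ)/def2-SVP in the gas phase shows no usable straight-line relation with the reaction energy in electronic energy between the separate, relaxed molecules of the two sides at ωB97M-V/def2-TZVP//B3LYP-D3(BJ)/def2-SVP in the gas phase.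

The next quantity lies at the saddle point itself, in the two forming bonds. The bond orders are of Wiberg's kind, in the IAO basis, at B3LYP-D3(BJ)/def2-SVP. How far have C4-C8 and C5-C6 come in the trifluoromethyl member? C4-C8 stands at 35% of its change in bond order at the transition state of the trifluoromethyl member, and C5-C6 stands at 30% of its change in bond order. At the transition state of the trifluoromethyl member, C4-C8 and C5-C6 are about equally far along.

Each member can also be read through the pair of forming bonds as one figure. The two forming bonds have made 33% of their change in bond order on average at the transition state of the trifluoromethyl member, and the two forming bonds have made 33% of their change in bond order on average at the transition state of the bromo member. The two forming bonds have made 31% of their change in bond order on average at the transition state of the fluoro member, and the two forming bonds have made 32% of their change in bond order on average at the transition state of the nitro member. The two forming bonds have made 32% of their change in bond order on average at the transition state of the methyl member, and the two forming bonds have made 33% of their change in bond order on average at the transition state of the chloro member. As for the place of the saddle point on the path, the transition state is early in all six members.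

How evenly do the two forming bonds change in each member? The calculation finds a synchronicity of 0.93 at the transition state of the trifluoromethyl member and a synchronicity of 0.85 at the transition state of the bromo member. Beside these stand a synchronicity of 0.91 at the transition state of the fluoro member and a synchronicity of 0.88 at the transition state of the nitro member. The remaining pair of groups on C5 shows a synchronicity of 0.90 at the transition state of the methyl member and a synchronicity of 0.87 at the transition state of the chloro member.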